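`CC(C)[C:3](C)=[C:2]=O.C[CH:8]=[O:5]>>CC(C)[C@@:3]1(C)[C:2](=O)[O:5][C@H:8]1C`

`CC(C)[C:3](C)=[C:2]=O.CC[CH:8]=[O:5]>>CC[C@@H:8]1[C@:3](C)(C(C)C)[C:2](=O)[O:5]1`

As drawn, from left to right, either reaction is a [2+2] cycloaddition of a ketene with a carbonyl compound to a beta-lactone.

The single change between the two structures is the group on C8 of the aldehyde: a methyl group in the methyl member, an ethyl group in the ethyl member. The methyl member starts from acetaldehyde, the ethyl member from propanal. The other reactant is the same ketene in each case. Its C3 carries a methyl group and an isopropyl group and is double-bonded to C2, and C2 is double-bonded to its own oxygen. On the aldehyde, C8 carries the varied group and a hydrogen and is double-bonded to O5.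

In both reactions two bonds form. C3-C8 joins the end carbon of the ketene to the aldehyde carbon, and C2-O5 joins the central ketene carbon to the aldehyde oxygen. C3-C2 drops to a single bond, and C8-O5 drops to a single bond. The varied group sits directly on a reacting atom: C8 takes the new bond to C3 and keeps its group.

Each product is a beta-lactone, a four-membered ring with one oxygen in it. The former ketene oxygen stays outside the ring as the carbonyl oxygen. One ring carbon bears the methyl and isopropyl groups, and the neighbouring ring carbon bears a hydrogen and the varied group.

One set of geometries, from B3LYP-D3(BJ)/def2-SVP, serves both levels; a gap is called only where it is larger than 1.0 kcal/mol; either member's barrier starts from the separated molecules; electronic energy and the gas phase hold for every barrier here.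

At B3LYP/def2-SVP, the methyl member has a barrier of 29.4 kcal/mol and the ethyl member one of 30.5 kcal/mol: the two lie 1.1 kcal/mol apart, and the methyl member has the lower barrier.

At B3LYP-D3(BJ)/def2-SVP one finds a barrier of 22.3 kcal/mol for the methyl member and of 23.4 kcal/mol for the ethyl member; the methyl member's is the lower by 1.1 kcal/mol.

The methyl member's barrier moves by -7.1 kcal/mol from B3LYP/def2-SVP to B3LYP-D3(BJ)/def2-SVP, the ethyl member's by -7.1 kcal/mol: taken as the ethyl member's barrier less the methyl member's, the gap is +1.1 kcal/mol before the change and after, no move to the tenth.

Across 461 counted pairs of 357 reactions in this class, by size, the median move is 5.6 kcal/mol for a barrier and 0.7 kcal/mol for a gap, and eight gaps of ten move by 1.4 kcal/mol or less; the order that is called at B3LYP/def2-SVP, in 356 pairs, stands at B3LYP-D3(BJ)/def2-SVP in 318, is turned round in 1 and is too close to call in 37; this pair is one of those counted.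

Turning to a further pair of the class, take the gap at B3LYP/def2-SVP as the estimate of the gap at B3LYP-D3(BJ)/def2-SVP, usually to within 1.4 kcal/mol; against a gap's 0.7 kcal/mol, a barrier's own median move is 5.6 kcal/mol: twice as much or more; none of these numbers says how accurate either level is.

This pair's own move of the gap, 0.0 kcal/mol, lies within the 1.4 kcal/mol of eight in ten; the methyl member has the lower barrier at B3LYP/def2-SVP and at B3LYP-D3(BJ)/def2-SVP alike: the order holds.

How often such an estimate holds was counted on some computed cases of the class; for further cases it may hold less often.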